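Read the groups at the reacting atoms straight from the drawing: `COc1cc[n:1]cc1.[CH2:7]1[O:4][O:5]1>>COc1cc[n+:1]([O-:4])cc1.[CH2:7]=[O:5]`. The step drawn here, read from left to right, is an oxidation of a pyridine at nitrogen to its N-oxide by a dioxirane.

What stands next to N1? Two ring carbons, each with one hydrogen, and N1 itself carries neither a hydrogen nor a charge on the left. The methoxy group is three bonds from N1, on the ring carbon across from it. And the partner? It is a three-membered ring of one carbon and two oxygens. Its carbon, C7, carries two hydrogens and is bonded to both O4 and O5, and O4 and O5 are bonded to each other.

What do you find on the right? You have the N-oxide, where N1 bears a formal plus charge and O4 a formal minus charge, and you have formaldehyde, where C7 is double-bonded to O5. Which bond is new? N1-O4 forms. Which bonds are gone? O4-O5 breaks and O4-C7 breaks, and both belong to the small ring. O4 passes from that ring to N1, and N1 is its one bonded partner on the right. O5-C7, drawn single on the left, rises to a double bond.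

A reaction energy is the difference between the separate, relaxed molecules of the two sides; both levels are run on one set of geometries, from B3LYP-D3(BJ)/def2-SVP; all energies are electronic energies in the gas phase. The reaction energy of this step is -31.5 kcal/mol at B3LYP-D3(BJ)/def2-SVP, -24.5 kcal/mol at ωB97M-V/def2-TZVP; the shift is +7.0 kcal/mol. Within the class, over 36 counted steps, shifts run from +6.2 kcal/mol to +7.7 kcal/mol in eight cases of ten, with a median of +6.8 kcal/mol; among those counted, this step lies inside that span. Given a further step of the class, add 6.8 kcal/mol to the value at B3LYP-D3(BJ)/def2-SVP, and the result estimates that step's reaction energy at ωB97M-V/def2-TZVP, allowing 0.9 kcal/mol, that span's farthest reach from its median; that margin is on the change of level alone. Worked on this step, -31.5 kcal/mol plus 6.8 kcal/mol makes -24.7 kcal/mol; the value computed at ωB97M-V/def2-TZVP is -24.5 kcal/mol, 0.2 kcal/mol away, inside the margin; if the 6.8 kcal/mol is left out, the gap comes to 7.0 kcal/mol.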